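What sits on the atoms that react? The step as drawn is `N#C/[CH:1]=[CH:3]/[CH:6]=[CH2:9].CC(=O)[C:2]#[CH:4]>>CC(=O)[C:2]1=[CH:4][CH2:9][CH:6]=[CH:3][C@@H:1]1C#N`. The cyano group stands on C1 of `[CH2:9]=[CH:6]/[CH:3]=[CH:1]/C#N`, at one end of the chain through C1, C3, C6 and C9, and the other end, C9, is a methylene end. The acetyl group stands on C2 of `[CH:4]#[C:2]C(C)=O`, and C4, the other carbon of the triple bond, carries a hydrogen.

Which bonds have to change? Two bonds form, C9-C4 and C1-C2, and the product `CC(=O)[C:2]1=[CH:4][CH2:9][CH:6]=[CH:3][C@@H:1]1C#N` has a ring of six atoms. C6-C3 rises to a double bond, while C9-C6 and C3-C1 drop to single bonds. C4-C2 is drawn triple on the left and double on the right.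

As drawn, from left to right, this step is a Diels-Alder reaction with an alkyne as the dienophile.

Turning an acyl group about its bond to the alkyne carbon can give more than one saddle point, and only one of them is given here, so its barrier is not shown to be the lowest; in a check of twelve reactions of ester and ketone alkynes (b3lyp-d3bj with def2-svp, three starts each, one group turned) two or three were found, the next about as high as the lowest on ten.

What height should the barrier have, judged from the structures alone? One would expect a mismatched pair, with withdrawing groups on both partners. The forecaster reasoned that the cyano group would make the diene a poorer donor toward an electron-poor alkyne. It reasoned that bending the linear alkyne would add to the barrier, and that the conjugation of the ketone would ease this. The forecaster concluded that the barrier would stay a little above that of an unsubstituted diene with an activated alkyne. The forecaster expected a strongly downhill step, since the weak alkyne bond gives way to new single bonds. It argued that the conjugation of the product enone would partly offset the lost conjugation of the cyano group.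

Before any number can answer this, what kind of barrier is meant, and counted from where? Unless something else is named, barriers are counted from the separated molecules and given in electronic energy, in the gas phase, at ωB97M-V/def2-TZVP//B3LYP-D3(BJ)/def2-SVP. The step faces a barrier that comes to 19.1 kcal/mol in electronic energy above the separated molecules at ωB97M-V/def2-TZVP//B3LYP-D3(BJ)/def2-SVP in the gas phase. On the height of the climb, the blind forecast of 24.0 kcal/mol for the barrier in electronic energy above the separated molecules at ωB97M-V/def2-TZVP//B3LYP-D3(BJ)/def2-SVP in the gas phase was 4.9 kcal/mol too high.

Where else can the count begin? The two partners also form a complex. The same saddle point carries a barrier that comes to 22.2 kcal/mol in electronic energy above the complex of the two partners at ωB97M-V/def2-TZVP//B3LYP-D3(BJ)/def2-SVP in the gas phase. How far apart do the two zeros lie? Counted from the complex of the two partners the barrier in electronic energy at B3LYP-D3(BJ)/def2-SVP in the gas phase is 4.9 kcal/mol higher than counted from the separated molecules. Keep basis-set superposition in mind: with a double-zeta basis, partners that sit close use each other's basis functions, so the complex and the saddle point both come out a few kcal/mol too low relative to the separated molecules.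

Now the method itself: what happens when it changes and the structures stay? Level after level on the same structures (the saddle point and the minima on both sides, from B3LYP-D3(BJ)/def2-SVP), the barrier in electronic energy above the separated molecules in the gas phase reads 11.8 kcal/mol at B3LYP-D3(BJ)/def2-SVP, 14.7 kcal/mol at B3LYP-D3(BJ)/def2-TZVP, 16.9 kcal/mol at M06-2X/6-311+G(d,p), 15.2 kcal/mol at M06-2X/6-31G(d) and 19.1 kcal/mol at ωB97M-V/def2-TZVP. How far does each reading stand from the level of the geometry? With B3LYP-D3(BJ)/def2-SVP as the reference, B3LYP-D3(BJ)/def2-TZVP//B3LYP-D3(BJ)/def2-SVP gives a barrier, counted from the separated molecules, that is 2.9 kcal/mol higher, in electronic energy in the gas phase. Next, with B3LYP-D3(BJ)/def2-SVP as the reference, M06-2X/6-31G(d)//B3LYP-D3(BJ)/def2-SVP gives a barrier, counted from the separated molecules, that is 3.4 kcal/mol higher, in electronic energy in the gas phase. And for the third, with B3LYP-D3(BJ)/def2-SVP as the reference, M06-2X/6-311+G(d,p)//B3LYP-D3(BJ)/def2-SVP gives a barrier, counted from the separated molecules, that is 5.1 kcal/mol higher, in electronic energy in the gas phase.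

Where does the step lead? The path has a reaction energy of -59.4 kcal/mol in electronic energy between the minima at the two ends of the path at ωB97M-V/def2-TZVP//B3LYP-D3(BJ)/def2-SVP in the gas phase. The same path shows a reaction energy of -58.6 kcal/mol in electronic energy between the minima at the two ends of the path at B3LYP-D3(BJ)/def2-SVP in the gas phase. The step also has a reaction energy of -64.1 kcal/mol in electronic energy between the separate, relaxed molecules of the two sides at ωB97M-V/def2-TZVP//B3LYP-D3(BJ)/def2-SVP in the gas phase. The blind forecast of -46.0 kcal/mol for the reaction energy in electronic energy between the separate, relaxed molecules of the two sides at ωB97M-V/def2-TZVP//B3LYP-D3(BJ)/def2-SVP in the gas phase was 18.1 kcal/mol too high.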